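Bonds to make and break, straight off the drawing `N#C[C@]1(c2ccc(cc2)Cl)SC[C@H](CS1)[N:7](CC)CC.[CH3:5][Br:2]>>CC[N+:7]([C@H]1CS[C@](c2ccc(cc2)Cl)(C#N)SC1)([CH3:5])CC.[Br-:2]`: N7-C5 forms, C5-Br2 breaks. What happens here is a substitution of halide by a tertiary amine.

Note to self: look at what sits on the reacting atoms. N7 carries two ethyl groups and one ring carbon, and it has no hydrogen. C5 is a methyl carbon, with three hydrogens and Br2 on it. The ring is six-membered and holds two sulfur atoms; the carbon between them bears a cyano group and a chlorophenyl group. On the product side N7 has four carbons on it and a formal positive charge, and Br2 is a bromide anion.

Open questions. At the transition state, how long are the two bonds that change? Do N7, C5 and Br2 stand in a straight line there? How much bonding does each of the two bonds have? Which partner gives up charge? How large is the barrier?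

Two reference lengths come in handy: the bromomethane has C5-Br2 measuring 1.94 Å in the path's first minimum, and the new bond comes to an N7-C5 distance of 1.50 Å at the path's end. The saddle point shows lengths of 1.93 Å for N7-C5 and 2.50 Å for C5-Br2 in the transition structure, and it has N7-C5-Br2 at 179° at the saddle.

On the bonding, charges and Wiberg bond orders were taken from GFN2-xTB. The calculation puts a bond order of 0.40 for N7-C5 in the transition state beside a bond order of 0.54 for C5-Br2. As for which partner gives, the substrate has given up charge at the transition state, and the bromomethane has taken up charge at the saddle point.

That leaves the height. Both energies and geometries are those of a neural network potential named OrbMol v2. For the energy, counting starts at the complex of the two partners, in gas-phase electronic energy, unless noted. The calculation puts this step at a 30.4 kcal/mol barrier. The barrier is that of one starting conformer. The potential was built to copy ωB97M-V with def2-TZVPD.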